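The forecaster could see the structures on the page and the bonds that change, and it could see no number from the calculation. The step as drawn is `C/[N+:8]([CH2-:6])=[CH:9]/c1ccc([N+](=O)[O-])cc1.FC(F)[C:1]#[CH:5]>>C[N:8]1[CH2:6][C:1](C(F)F)=[CH:5][C@H:9]1c1ccc([N+](=O)[O-])cc1`. As drawn, from left to right, this step is a 1,3-dipolar cycloaddition of an azomethine ylide to an alkyne. Partner A is `[CH2-:6]/[N+:8](C)=[CH:9]\c1ccc([N+](=O)[O-])cc1`, which bears C6, N8 and C9, and partner B is `[CH:5]#[C:1]C(F)F`, which bears C1 and C5.

Reading the drawing as a synthetic chemist does, partner A has a methyl group on N8, a formal positive charge on N8 and a formal negative charge on C6. C6 is the methylene end, and C9 carries the para-nitrophenyl ring. In partner B, C1 carries the difluoromethyl group and C5 is the terminal carbon with its hydrogen. The new bonds are C9-C5 and C6-C1. C5-C1, a triple bond in partner B, is drawn as a double bond in the product, and N8-C9, a double bond in partner A, is drawn as a single bond. The product holds a five-membered ring with one nitrogen in it.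

The forecaster reasoned that the para-nitrophenyl ring would pull charge away from C9 and would leave C6 the more nucleophilic end. It reasoned that C9 would be reluctant to pyramidalize until the other bond was under way. C6-C1 should then be the shorter of the two partial bonds at the transition state, and C9-C5 should be the longer. The forecaster thought that both partial bonds would be long at the saddle point because the new bonds would grow from an unbent triple bond. The forecaster reasoned that the dipole would lose little of its delocalization on the way up. It pictured an early transition state, with the triple bond barely bent and the ring far from closed. The forecaster judged that stabilisation of the dipole by the nitroaryl ring would raise the cost somewhat, while the difluoromethyl group would be only a moderate activator. From that it guessed a figure for the barrier above the complex of the two partners.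

Now to the calculation, and to the geometry of the saddle point. The optimised structure has a C9-C5 distance of 2.49 Å at the transition state. The forecast of 2.50 Å for C9-C5 came out 0.01 Å too long, which counts as a hit. The other new bond comes in at a C6-C1 distance of 2.43 Å. The forecast of 2.25 Å for C6-C1 came out 0.18 Å too short. C6-C1 at the transition state, 2.43 Å, is shorter than C9-C5, 2.49 Å. For scale, the calculation has a C9-C5 distance of 1.51 Å at the product end of the path and a C6-C1 distance of 1.51 Å.

The same structure has a single imaginary frequency of 285i cm-1. C9-C5 makes up 38% of the stretching of the two forming bonds in the imaginary mode, and C6-C1 makes up 62% of the stretching of the two forming bonds in the imaginary mode.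

Distance is one ruler for a forming bond, and bond order is another. By bond order is meant the Wiberg bond order in the IAO basis, by charge the IAO charge, at B3LYP-D3(BJ)/def2-SVP. The saddle point carries a C9-C5 bond order of 0.20 at the transition state and a C6-C1 bond order of 0.21. Among the bonds that the partners bring along, the same structure shows a C5-C1 bond order of 2.62 and a C6-N8 bond order of 1.38. C9-C5 has made 19% of its change in bond order, and C6-C1 has made 20% of its change in bond order. The two forming bonds have made 19% of their change in bond order on average. The computed structure also has a synchronicity of 0.97 at the transition state. At the transition state, C6-C1 and C9-C5 are about equally far along. Along the reaction coordinate, the path has a single stage. The blind forecast that the transition state would be early holds: the transition state is early.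

Then the energy. What follows is electronic energy with zero-point energy at ωB97X-D/def2-TZVP on geometries from B3LYP-D3(BJ)/def2-SVP in the gas phase, with each barrier counted from the complex of the two partners, wherever nothing else is named. Next come the frontier orbitals. Partner A shows the HOMO of partner A at -5.1 eV at B3LYP-D3(BJ)/def2-SVP and the LUMO of partner A at -2.3 eV at B3LYP-D3(BJ)/def2-SVP. Partner B shows the HOMO of partner B at -8.5 eV at B3LYP-D3(BJ)/def2-SVP and the LUMO of partner B at -0.1 eV at B3LYP-D3(BJ)/def2-SVP. The gap from the HOMO of partner B to the LUMO of partner A at B3LYP-D3(BJ)/def2-SVP, 6.2 eV, is larger than the gap from the HOMO of partner A to the LUMO of partner B at B3LYP-D3(BJ)/def2-SVP, 5.0 eV.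

Bending the partners into their saddle-point shapes has a price, and the electronic distortion energy of partner A at B3LYP-D3(BJ)/def2-SVP in the gas phase, 6.1 kcal/mol, and that of partner B, 6.6 kcal/mol, are about the same. Against that price stands an electronic interaction energy of -15.9 kcal/mol between the two distorted partners at the transition state at B3LYP-D3(BJ)/def2-SVP in the gas phase. Over the whole step, the calculation gives a reaction energy of -77.4 kcal/mol in electronic energy with zero-point energy between the minima at the two ends of the path at ωB97X-D/def2-TZVP//B3LYP-D3(BJ)/def2-SVP in the gas phase. The climb to the saddle point comes out as a 6.2 kcal/mol barrier in electronic energy with zero-point energy above the complex of the two partners at ωB97X-D/def2-TZVP//B3LYP-D3(BJ)/def2-SVP in the gas phase. The blind forecast of 11.0 kcal/mol for the barrier in electronic energy with zero-point energy above the complex of the two partners at ωB97X-D/def2-TZVP//B3LYP-D3(BJ)/def2-SVP in the gas phase came out 4.8 kcal/mol too high.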